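`C[C:1]([CH3:6])=[C:7](C)[CH-:3][N+:5]#[C:9]C1CC1>>C[C:1](=[CH2:6])/[C:7](C)=[CH:3]\[N:5]=[CH:9]\C1CC1`

`C[C:1]([CH3:6])=[C:7](C)[CH-:3][N+:5]#[C:9]C#N>>C[C:1](=[CH2:6])/[C:7](C)=[CH:3]\[N:5]=[CH:9]\C#N`

Read from left to right, both reactions drawn here are of one class: each is a [1,6] shift of hydrogen from a methyl group, cis to the dipole on the far carbon of the vinyl group, to the nitrile carbon of a C-vinyl nitrile ylide, giving a 2-azatriene.

One group separates the two structures: the substituent on C9, a cyclopropyl group in the cyclopropyl member and a cyano group in the cyano member. The cyclopropyl group is a saturated ring of three carbon atoms; the cyano group is a carbon atom triple-bonded to a nitrogen atom. The rest of the two reactants is drawn alike. Each reactant carries a negative charge on C3 and a positive charge on N5, with N5 triple-bonded to C9. C3 is attached to C7, and C7 is double-bonded to C1. C7 bears one methyl group and C1 bears two, one of which is the C6 methyl group holding H6. In both reactions the H6-C6 bond breaks and the H6-C9 bond forms, in the same step. C6-C1 rises to a double bond, C7-C3 rises to a double bond and C1-C7 drops to a single bond. The triple bond at C9 is drawn as a double bond in the product, and the formal charges are gone. The changed group stands directly on an atom that gains a bond, the atom that receives H6. Each product is a neutral azatriene with a terminal methylene group at C6, and C9 bears the former H6 beside the varied group.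

Electronic energy and the gas phase apply to every barrier here; the two barriers have the same kind of zero: the reactant at its lowest located minimum; both levels use one set of geometries, optimised at B3LYP-D3(BJ)/def2-SVP; which barrier is the lower is said only for gaps over 1.0 kcal/mol. At B3LYP-D3(BJ)/def2-SVP the calculation gives 11.7 kcal/mol for the cyclopropyl member and 13.9 kcal/mol for the cyano member, a gap of 2.2 kcal/mol with the cyclopropyl member as the lower. The cyclopropyl member comes to a barrier of 14.2 kcal/mol at ωB97M-V/def2-TZVP, the cyano member to one of 16.6 kcal/mol; the gap is 2.4 kcal/mol, and the lower barrier is the cyclopropyl member's. The change from B3LYP-D3(BJ)/def2-SVP to ωB97M-V/def2-TZVP moves the cyclopropyl member's barrier by +2.5 kcal/mol and the cyano member's by +2.7 kcal/mol; taken as the cyano member's barrier less the cyclopropyl member's, the gap is +2.2 kcal/mol at B3LYP-D3(BJ)/def2-SVP and +2.4 kcal/mol at ωB97M-V/def2-TZVP, a move of 0.2 kcal/mol. Taking the counted pairs of the class together, 162 pairs of 148 reactions, barriers move by 2.9 kcal/mol in the median, gaps by 0.4 kcal/mol, each taken without its sign; in eight of ten pairs the gap moves by 0.7 kcal/mol at most; of the 55 pairs whose gap is called at B3LYP-D3(BJ)/def2-SVP, the order at ωB97M-V/def2-TZVP is the same in 45, the reverse in none and too close to call in 10; this pair is among those counted. Should a further pair of this class come up, the gap at B3LYP-D3(BJ)/def2-SVP stands for the gap at ωB97M-V/def2-TZVP, give or take 0.7 kcal/mol in eight cases of ten; against a gap's 0.4 kcal/mol, a barrier's own median move is 2.9 kcal/mol: twice as much or more; how true either level is lies outside these numbers. Worked on this pair: a move of 0.2 kcal/mol, within the allowance of 0.7 kcal/mol; the order of the two holds, with the cyclopropyl member the lower at B3LYP-D3(BJ)/def2-SVP as at ωB97M-V/def2-TZVP.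

How often such an estimate holds was counted on some computed cases of the class; for further cases it may hold less often.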